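The molecule `C[C:7]1(C)[CH:9]=[C:5](c2ccc(Br)cc2)[CH:8]=[CH:4][S:1]1` has a six-membered ring containing one sulfur atom. Two methyl groups sit on C7, and C7 is bonded to S1. The other ring neighbour of S1 is C4, which bears a hydrogen, and the other ring neighbour of C7 is C9. In `C[C:7]1(C)[CH:9]=[C:5](c2ccc(Br)cc2)[CH:8]=[CH:4][S:1]1>>C[C:7](C)=[CH:9]/[C:5](c1ccc(Br)cc1)=[CH:8]\[CH:4]=[S:1]` the S1-C7 bond breaks and the ring opens to a chain. S1-C4, C7-C9 and C5-C8 each rise to a double bond in the drawn product, while C9-C5 and C8-C4 drop to single bonds. The one change sits on C5, which carries the 4-bromophenyl group here and the 4-nitrophenyl group in `C[C:7]1(C)[CH:9]=[C:5](c2ccc([N+](=O)[O-])cc2)[CH:8]=[CH:4][S:1]1`. C5 is neither end of the breaking bond, and C9 stands between C5 and C7.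

The forecaster reasoned that sulfur would keep its electrons as the S1-C7 bond stretched, with C7 taking on partial positive charge. That charge should spread onto C5 through the double bond between C9 and C5. A para-bromine was thought to be close to neutral. A para-nitro group should pull density away from C5 and make positive character harder to carry there. The forecaster concluded that the 4-nitrophenyl member would have the higher barrier and the 4-bromophenyl member the lower one. The forecaster judged that the distance of the aryl ring from the breaking bond would limit the gap.

The level is ωB97M-V/def2-TZVP//B3LYP-D3(BJ)/def2-SVP in the gas phase and the energies are given in electronic energy, unless something else is named; a barrier is counted from the reactant at its lowest located minimum. On the order of the two barriers, the blind forecast that the 4-bromophenyl member would have the lower barrier does not hold: the barrier in electronic energy above the reactant at its lowest located minimum at ωB97M-V/def2-TZVP//B3LYP-D3(BJ)/def2-SVP in the gas phase for the 4-nitrophenyl member, 30.3 kcal/mol, is lower than that for the 4-bromophenyl member, 32.0 kcal/mol. The blind forecast of 1.0 kcal/mol for the gap by which the 4-bromophenyl member would lie below the other, both barriers taken in electronic energy above the reactant at its lowest located minimum at ωB97M-V/def2-TZVP//B3LYP-D3(BJ)/def2-SVP in the gas phase, came out 2.7 kcal/mol too large. Counted between the two members, the barrier in electronic energy above the reactant at its lowest located minimum at ωB97M-V/def2-TZVP//B3LYP-D3(BJ)/def2-SVP in the gas phase of the 4-nitrophenyl member lies 1.7 kcal/mol below that of the 4-bromophenyl member.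

The transition states come next, beginning with the breaking bond. In the optimised structures, S1-C7 at the transition state of the 4-bromophenyl member, 2.64 Å, and that bond at the transition state of the 4-nitrophenyl member, 2.64 Å, are about the same. By bond order is meant the Wiberg bond order in the IAO basis, at B3LYP-D3(BJ)/def2-SVP. For the place of the saddle point along the path, the transition state is late in both members. At the far end of the step stand the open chains, and the reaction energy in electronic energy between the separate, relaxed molecules of the two sides at ωB97M-V/def2-TZVP//B3LYP-D3(BJ)/def2-SVP in the gas phase for the 4-bromophenyl member, 21.2 kcal/mol, and that for the 4-nitrophenyl member, 21.9 kcal/mol, are about the same. Turning to the level of the geometries, the barrier in electronic energy above the reactant at its lowest located minimum at B3LYP-D3(BJ)/def2-SVP in the gas phase for the 4-nitrophenyl member, 21.9 kcal/mol, is lower than that for the 4-bromophenyl member, 23.6 kcal/mol.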